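Start at the reactant end of the path, with the reaction as drawn: `N[C:3](N)=[N:9]O.C[CH:5]=[CH2:6]>>C[CH:5]1[N:9](O)[C:3](N)(N)[CH2:6]1`. On the left stands `N[C:3](N)=[N:9]O`. Its carbon C3 carries two amino groups and a double bond to N9, and N9 carries a hydroxyl group. The other molecule is `[CH2:6]=[CH:5]C`, a three-carbon alkene: C5 bears the methyl group, C6 is the methylene end, and a double bond joins the two.

Now read the right-hand side, `C[CH:5]1[CH2:6][C:3](N)(N)[N:9]1O`. C5 is bonded to N9 and C6 is bonded to C3, so a four-membered ring closes from C5, N9, C3 and C6. The methyl-bearing carbon of the alkene ends up on nitrogen, and the methylene end ends up on carbon. The hydroxyl group stays on N9, both amino groups stay on C3, and the methyl group stays on C5. No atom is lost: everything on the left turns up on the right. Two bonds form, C6-C3 and C5-N9. C5-C6 drops to a single bond, and C3-N9 drops to a single bond as well. C3 goes from three neighbours to four, and N9 goes from two neighbours to three.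

As someone who makes molecules, I read that much off the drawing and no further. It leaves several things open. How high is the pass between the two ends of the path? Where on the path does the transition state lie? Do the two new bonds change together or one after the other, and which has come further at the transition state? Where does the far end stand against the start?

Two conventions come next. Barriers are counted from the complex of the two partners; unless something else is named they are given in electronic energy, in the gas phase, at B3LYP-D3(BJ)/def2-SVP. By bond order is meant the Wiberg bond order in the IAO basis, by charge the IAO charge.

The pairs to watch are C5 with N9 and C6 with C3. Take a point on the climb and read the gaps across these two pairs. 26% into the stretch of the path in which the bonds change, the electronic energy at B3LYP-D3(BJ)/def2-SVP in the gas phase stands at 44.6 kcal/mol above the complex of the two partners; C6-C3 is 2.62 Å long (bond order 0.01), C5-N9 is 1.91 Å long (0.28).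

Next, look for the top of the climb and its place on the path. The transition state lies at 46% of the stretch of the path in which the bonds change, and judged by how far the bond changes have come, the transition state is early. Its height is what I look for in any drawing I am thinking of making. The calculation gives a barrier of 60.9 kcal/mol in electronic energy above the complex of the two partners at B3LYP-D3(BJ)/def2-SVP in the gas phase. Beside it stands a barrier of 61.0 kcal/mol in electronic energy above the complex of the two partners at ωB97M-V/def2-TZVP//B3LYP-D3(BJ)/def2-SVP in the gas phase.

Now the two new bonds. Which of them has come further at the top? C5-N9 is further along than C6-C3 at the transition state. And where along the stretch does each of the two reach the midpoint of its change? C5-N9 is half changed at 41% of the stretch of the path in which the bonds change, and C6-C3 is half changed at 60% of that stretch. Does the path break up into separate stages? Along the path the bonds change in one stage.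

Past the transition state, the same two atom pairs are the ones to read again, since they close the ring of the drawing. 73% into the stretch of the path in which the bonds change, the electronic energy at B3LYP-D3(BJ)/def2-SVP in the gas phase stands at 43.0 kcal/mol above the complex of the two partners; C6-C3 is 2.12 Å long (bond order 0.64), C5-N9 is 1.53 Å long (0.92). The point at 73% of that stretch is not the path's end: its energy stands 38.0 kcal/mol above the minimum at the product end of the path. The whole reaction comes out with a 5.0 kcal/mol reaction energy in electronic energy between the minima at the two ends of the path at B3LYP-D3(BJ)/def2-SVP in the gas phase.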